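How high is the barrier of this step, when one saddle point can be quoted as several numbers?

Look at the drawing: `C[Si](C)(C)[C@@H:9]1[C:5](=O)[CH:2]=[C:7]1CC#N>>C[Si](C)(C)/[CH:9]=[C:7](/CC#N)[CH:2]=[C:5]=O`. The ring holds four atoms: C5, C2, C7 and C9. C9 carries the trimethylsilyl group and one hydrogen. C5 is the carbonyl carbon. C7 carries the cyanomethyl group and shares the ring double bond with C2. As drawn, from left to right, this step is an electrocyclic ring opening of a cyclobutenone to a vinylketene. Across the arrow, C5-C9 breaks, C5-C2 rises to a double bond, C7-C9 rises to a double bond and C2-C7 drops to a single bond.

The forecaster reasoned that opening the four-membered ring would release stored energy. It expected a cost on the other side, from turning a conjugated ketone into a ketene. The forecaster judged that these two effects would nearly cancel and that the reaction would end slightly uphill. The forecaster expected the silyl group on C9 to ease the barrier somewhat. It thought the cyanomethyl group on C7 should have next to no influence.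

Now for numbers, and a convention for them: the level is ωB97M-V/def2-TZVP//B3LYP-D3(BJ)/def2-SVP in the gas phase and the energies are given in electronic energy, unless something else is named; a barrier is counted from the reactant at its lowest located minimum. On that footing the calculation arrives at a barrier in electronic energy above the reactant at its lowest located minimum at ωB97M-V/def2-TZVP//B3LYP-D3(BJ)/def2-SVP in the gas phase that comes to 23.9 kcal/mol. The blind forecast of 27.0 kcal/mol for the barrier in electronic energy above the reactant at its lowest located minimum at ωB97M-V/def2-TZVP//B3LYP-D3(BJ)/def2-SVP in the gas phase lies 3.1 kcal/mol over the calculated value.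

That is the bare electronic figure, so let us walk through the other kinds of energy. The next rung is a barrier in electronic energy with zero-point energy above the reactant at its lowest located minimum at ωB97M-V/def2-TZVP//B3LYP-D3(BJ)/def2-SVP in the gas phase that comes to 22.2 kcal/mol. The enthalpy of activation is the enthalpy of the saddle point minus that of the reactant, which brings in vibrational and thermal energy at constant pressure. For this quantity the calculation offers a barrier in enthalpy above the reactant at its lowest located minimum at ωB97M-V/def2-TZVP//B3LYP-D3(BJ)/def2-SVP in the gas phase that comes to 22.3 kcal/mol. Moving on, we reach a barrier in free energy (harmonic, 1 atm) above the reactant at its lowest located minimum at ωB97M-V/def2-TZVP//B3LYP-D3(BJ)/def2-SVP in the gas phase that comes to 21.6 kcal/mol. Its partner with treated low modes is a barrier in free energy (low modes after Grimme, 1 atm) above the reactant at its lowest located minimum at ωB97M-V/def2-TZVP//B3LYP-D3(BJ)/def2-SVP in the gas phase that comes to 22.0 kcal/mol. A change of standard state brings a barrier in free energy (harmonic, 1 M) above the reactant at its lowest located minimum at ωB97M-V/def2-TZVP//B3LYP-D3(BJ)/def2-SVP in the gas phase that comes to 21.6 kcal/mol, and beside it stands a barrier in free energy (low modes after Grimme, 1 M) above the reactant at its lowest located minimum at ωB97M-V/def2-TZVP//B3LYP-D3(BJ)/def2-SVP in the gas phase that comes to 22.0 kcal/mol.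

Now hold the geometries still and vary the method. Keeping the structures of the saddle point and of the minima on both sides as B3LYP-D3(BJ)/def2-SVP gave them, the barrier in electronic energy above the reactant at its lowest located minimum in the gas phase is 21.6 kcal/mol at B3LYP-D3(BJ)/def2-SVP, 25.5 kcal/mol at M06-2X/6-31G(d), 24.7 kcal/mol at PBE0-D3(BJ)/def2-SVP, 27.4 kcal/mol at ωB97X-D/def2-SVP and 23.9 kcal/mol at ωB97M-V/def2-TZVP. One by one, set against B3LYP-D3(BJ)/def2-SVP, M06-2X/6-31G(d)//B3LYP-D3(BJ)/def2-SVP raises the barrier, counted from the reactant at its lowest located minimum, by 3.9 kcal/mol, both in electronic energy in the gas phase. Next, set against B3LYP-D3(BJ)/def2-SVP, PBE0-D3(BJ)/def2-SVP//B3LYP-D3(BJ)/def2-SVP raises the barrier, counted from the reactant at its lowest located minimum, by 3.1 kcal/mol, both in electronic energy in the gas phase. Finally, set against B3LYP-D3(BJ)/def2-SVP, ωB97X-D/def2-SVP//B3LYP-D3(BJ)/def2-SVP raises the barrier, counted from the reactant at its lowest located minimum, by 5.7 kcal/mol, both in electronic energy in the gas phase.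

Continuum surroundings come last. Going from the gas phase to a conductor-like polarizable continuum model of acetonitrile at B3LYP-D3(BJ)/def2-SVP, in electronic energy, raises the barrier, counted from the reactant at its lowest located minimum, by 1.1 kcal/mol. With the second model, going from the gas phase to the SMD (solvation model based on density) continuum model of acetonitrile at B3LYP-D3(BJ)/def2-SVP, in electronic energy, raises the barrier, counted from the reactant at its lowest located minimum, by 1.2 kcal/mol. In the other medium, going from the gas phase to a conductor-like polarizable continuum model of toluene at B3LYP-D3(BJ)/def2-SVP, in electronic energy, moves the barrier, counted from the reactant at its lowest located minimum, by 0.6 kcal/mol, which counts as about the same. Its second model tells us that going from the gas phase to the SMD (solvation model based on density) continuum model of toluene at B3LYP-D3(BJ)/def2-SVP, in electronic energy, moves the barrier, counted from the reactant at its lowest located minimum, by 0.8 kcal/mol, which counts as about the same.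

That leaves the place where the step leads. The path ends with a reaction energy in electronic energy between the minima at the two ends of the path at ωB97M-V/def2-TZVP//B3LYP-D3(BJ)/def2-SVP in the gas phase that comes to 0.5 kcal/mol. The same path also has a reaction energy in electronic energy between the minima at the two ends of the path at B3LYP-D3(BJ)/def2-SVP in the gas phase that comes to -0.6 kcal/mol. The separate molecules give a reaction energy in electronic energy between the separate, relaxed molecules of the two sides at ωB97M-V/def2-TZVP//B3LYP-D3(BJ)/def2-SVP in the gas phase that comes to -0.2 kcal/mol. The blind forecast of 3.0 kcal/mol for the reaction energy in electronic energy between the separate, relaxed molecules of the two sides at ωB97M-V/def2-TZVP//B3LYP-D3(BJ)/def2-SVP in the gas phase lies 3.2 kcal/mol over the calculated value.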